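On seeing `C/[C:7](O)=[C:4](/O)[CH:8](C)O.[CH2:3]=[CH2:5]>>C[C:7](O)([CH2:5][CH3:3])/[C:4](O)=[C:8](/C)O`, the forecaster thought of an ene reaction. Partner A is `C/[C:7](O)=[C:4](/O)[CH:8](C)O`, which bears H8, C4, C7 and C8, and partner B is `[CH2:3]=[CH2:5]`, which bears C3 and C5. As drawn, C5-C7 and C3-H8 form and C8-H8 breaks, while C4-C7 and C5-C3 drop to single bonds and C8-C4 rises to a double bond. C8 bears H8, a methyl group and a hydroxyl group. C7 bears a methyl group and a hydroxyl group, and C4 bears one hydroxyl group. Ethylene has no substituent at all.

The forecaster pictured one cyclic transition state of six atoms. The forecaster reasoned that the hydroxyl groups on C7 and C4 made the double bond electron-rich and C7 nucleophilic. It reasoned that unactivated ethylene would be a weak match for that double bond. The barrier should therefore stand above those of activated enophiles. The forecaster thought that the hydroxyl and methyl groups on C8 would weaken C8-H8 and ease the transfer of H8. It expected the C8-C4 double bond of the product to help as well. The forecaster reasoned that C7 would become quaternary, so that C5-C7 should stay somewhat long at the transition state. The forecaster assumed that ene transition states of this type would be roughly synchronous. H8 should then stand in mid-transfer between C8 and C3. The forecaster concluded that the transition state would be central, neither reactant-like nor product-like.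

The calculation takes over from here. What follows is electronic energy at B3LYP-D3(BJ)/def2-SVP in the gas phase wherever nothing else is named, with each barrier counted from the separated molecules. In the calculation the path runs in one stage, over a saddle point with a single imaginary frequency of 1366i cm-1. The height of that saddle point is a barrier in electronic energy above the separated molecules at B3LYP-D3(BJ)/def2-SVP in the gas phase that comes to 30.0 kcal/mol. The blind forecast of 30.0 kcal/mol for the barrier in electronic energy above the separated molecules at B3LYP-D3(BJ)/def2-SVP in the gas phase came out exactly right, which counts as a hit. Distortion and interaction divide this climb: the 38.7 kcal/mol of electronic energy to distort partner A, the 13.4 kcal/mol of electronic energy to distort partner B and the electronic interaction energy of -22.1 kcal/mol between them add up to the barrier of 30.0 kcal/mol in electronic energy above the separated molecules at B3LYP-D3(BJ)/def2-SVP in the gas phase. The electronic distortion energy of partner B at B3LYP-D3(BJ)/def2-SVP in the gas phase, 13.4 kcal/mol, is smaller than that of partner A, 38.7 kcal/mol.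

The frontier orbitals of the two molecules come next. Partner A offers the HOMO of partner A at -5.2 eV and the LUMO of partner A at 0.9 eV. Partner B offers the HOMO of partner B at -7.5 eV and the LUMO of partner B at 0.1 eV. The gap from the HOMO of partner A to the LUMO of partner B, 5.4 eV, is smaller than the gap from the HOMO of partner B to the LUMO of partner A, 8.4 eV.

The geometry of the ring is the next question. The new carbon-carbon bond ends at C5-C7 measuring 1.55 Å at the product end of the path and stands at C5-C7 measuring 2.19 Å at the transition state. The forecast of 2.20 Å for C5-C7 came out 0.01 Å too long, which counts as a hit. The bond that H8 leaves starts from C8-H8 measuring 1.10 Å at the reactant end of the path and stands at C8-H8 measuring 1.37 Å at the transition state. The forecast of 1.35 Å for C8-H8 came out 0.02 Å too short, which counts as a hit. On the receiving side the optimised structure has C3-H8 measuring 1.41 Å, on the way to C3-H8 measuring 1.10 Å at the product end of the path.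

Bonding and charge complete the description of this structure. Bond orders are Wiberg bond orders in the IAO basis and charges are IAO charges. The three bonds of the transfer show a C5-C7 bond order of 0.39 at the transition state, a C3-H8 bond order of 0.46 and a C8-H8 bond order of 0.46. The carbon framework shows a C8-C4 bond order of 1.25, a C4-C7 bond order of 1.34 and a C5-C3 bond order of 1.42. Charge moves between the molecules: partner A has given up 0.13 e of charge at the transition state, and partner B has taken up 0.13 e of charge at the transition state. The receiving carbon carries -0.29 e on C3 at the reactant end of the path and -0.36 e on C3 at the transition state.

The motion across the saddle point comes next. Of the stretching of the three forming and breaking bonds in the imaginary mode, C8-H8 makes up 50%. Of the stretching of the three forming and breaking bonds in the imaginary mode, C5-C7 makes up 1%.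

What remains is how far each bond has come. C5-C7 has made 40% of its change in bond order at the transition state, C3-H8 has made 47% of its change in bond order, and C8-H8 has made 51% of its change in bond order. On average the three forming and breaking bonds stand at 46% of their change in bond order. The blind forecast that the transition state would be central holds: the transition state is central. B3LYP-D3(BJ)/def2-SVP puts this step's barrier too low: on the same geometries ωB97M-V/def2-TZVP gives 39.7 kcal/mol.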